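I take the step as drawn: `c1sc(C(=O)/C=C/c2cc3c(n[c:2]2[Cl:1])c(C)ccc3)c(Cl)c1.[n-:4]1cccn1>>c1c(c2c(cc([c:2](-[n:4]3nccc3)n2)/C=C/C(c2c(Cl)ccs2)=O)cc1)C.[Cl-:1]`. The drawing shows an attack by an anionic nucleophile at an aromatic carbon that bears a halogen. The forecaster thought C2 quite electrophilic. It reasoned that the ring nitrogen beside C2 could take up negative charge during attack. It argued that the vinyl ketone arm could delocalise charge into the carbonyl group. The forecaster judged the pyrazolide only a moderate attacker because two nitrogens share its charge. It thought the anion would be strongly drawn to the substrate in the gas phase. The forecaster expected chloride to be a good leaving group and the addition adduct to be shallow or absent. It pictured a single concerted event.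

Next, the height. The forecaster reasoned that stabilising contacts between the partners would have to be partly given up. It assumed that a disturbed pyridine ring and a small entropic penalty would add to the climb. The forecaster concluded with one figure for the barrier.

Then the geometry. It expected a forming bond clearly longer than a finished one. It expected a moderate stretch of C2-Cl1 in an adduct-like saddle point.

I fix what the drawing itself says. In the reactants C2 bears Cl1, and N4 bears the negative charge. In the products C2 bears N4, and chloride stands alone. C2-N4 forms and C2-Cl1 breaks.

I turn to the calculation. For the energies, the measure is gas-phase free energy (298 K, 1 atm, low modes after Grimme), from the two partners' complex. OrbMol v2 (a neural network potential) provided the structures and energies.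

How high is the climb? The step has a barrier of 6.7 kcal/mol. The blind forecast of 11.0 kcal/mol for the barrier was 4.3 kcal/mol too high. How far down do the products lie? I note a reaction energy of -33.2 kcal/mol, from start to end of the path, the products staying together as one complex. Just one starting arrangement and conformer of the partners was followed.

Now the electrons. Wiberg bond orders and charges are from GFN2-xTB. The substrate has taken up electron density at the transition state, and the pyrazolide has given up electron density at the saddle point. I look at the two bonds in that same picture. The saddle point has a bond order of 0.35 for C2-N4 at the saddle and a bond order of 0.92 for C2-Cl1.

Now the lengths, one bond at a time. The optimised saddle point places C2-N4 at 2.05 Å at the transition state. The forecast of 1.85 Å for C2-N4 came out 0.20 Å too short. For comparison, I read C2-N4 at 1.42 Å at the product end of the path. On to the bond to chlorine. The reactant side has C2-Cl1 of length 1.74 Å at the start of the path. The saddle point has C2-Cl1 of length 1.78 Å in the transition state. The guess of 2.02 Å for C2-Cl1 proved 0.24 Å too long. The potential aims to copy ωB97M-V in def2-TZVPD. To match DFT on like steps, the energy of the saddle point was lowered by three tenths of a kcal/mol.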